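`C[C@@H:9]1[CH:3]=[C:8](Br)[CH2:4][N:5]=[N:6]1`

C9 carries a methyl group and one hydrogen, and it is bonded to N6. C4 is an unsubstituted methylene, bonded to N5. The bromine stands on C8, the ring neighbour of C4, and C8 is joined by a double bond to C3, which links back to C9. N5 and N6 are joined to each other by a double bond. Six atoms make up the ring, four carbons and two nitrogens. C9 is the one stereocentre of the drawn ring.

The step as drawn runs `C[C@@H:9]1[CH:3]=[C:8](Br)[CH2:4][N:5]=[N:6]1>>C/[CH:9]=[CH:3]/[C:8](Br)=[CH2:4].[N:5]#[N:6]`. As drawn, from left to right, this step is a retro-Diels-Alder loss of dinitrogen from a 3,6-dihydropyridazine to a diene. Two species stand on the right: the diene `C=C(Br)/C=C/C` and dinitrogen `N#N`.

Which bonds have to change? C9-N6 and C4-N5 break, so both nitrogens leave the ring as one molecule. N5-N6 rises to a triple bond. C3-C8 drops to a single bond, while C9-C3 and C8-C4 each rise to a double bond. The four ring carbons stay joined as a chain, with the methyl group on one end and the bromine on an inner carbon. In the diene as drawn, C9 is no longer a stereocentre and the C9-C3 double bond is trans.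

What should a reader expect from these structures alone? The forecaster reasoned that both carbon-nitrogen bonds would break through a single transition state, on a path of one stage. It expected the two ends of the ring to behave differently. The forecaster argued that C9, being secondary, should support a stretching carbon-nitrogen bond better than the unsubstituted C4 would. The bromine next to C4 was thought to offer weaker help than an alkyl group placed directly on the breaking carbon. The forecaster concluded that C9-N6 would lengthen first and that C4-N5 would come after it. The forecaster reasoned that the stable triple bond and the conjugation of the diene would make the extrusion strongly exothermic, and that this would put the transition state early, close to the reactant. The forecaster judged that breaking two sigma bonds in concert would fix the height of the barrier, and that the methyl group and the bromine would lower it. It reasoned that this height would stay below what a stepwise homolysis would need.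

Now the path. Barriers are counted from the minimum at the reactant end of the path; unless something else is named they are given in electronic energy, in the gas phase, at B3LYP-D3(BJ)/def2-SVP. Bond orders are Wiberg bond orders in the IAO basis. The first place to read is a point in the stretch where the two carbon-nitrogen bonds can be compared side by side. At 26% of the stretch of the path in which the bonds change the electronic energy at B3LYP-D3(BJ)/def2-SVP in the gas phase is 8.8 kcal/mol above the minimum at the reactant end of the path, with C9-N6 at 1.83 Å (bond order 0.59), C4-N5 at 1.79 Å (0.63).

Where does the transition state lie? The transition state comes at 28% of the stretch of the path in which the bonds change. The blind forecast that the transition state would be early holds: judged by how far the bond changes have come, the transition state is early.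

How high is the pass? The calculation finds a barrier in electronic energy above the minimum at the reactant end of the path at B3LYP-D3(BJ)/def2-SVP in the gas phase that comes to 8.8 kcal/mol. Beside it stands a barrier in electronic energy above the minimum at the reactant end of the path at ωB97M-V/def2-TZVP//B3LYP-D3(BJ)/def2-SVP in the gas phase that comes to 11.8 kcal/mol. On the height of the climb: the blind forecast of 32.0 kcal/mol for the barrier in electronic energy above the minimum at the reactant end of the path at B3LYP-D3(BJ)/def2-SVP in the gas phase was 23.2 kcal/mol too high.

Do the two carbon-nitrogen bonds change one after the other, or in one movement? Each of the two can be timed along the stretch. C9-N6 reaches half of its change at 34% of the stretch of the path in which the bonds change, and C4-N5 reaches half of its change at 36% of that stretch. C9-N6 and C4-N5 are about equally far along at the transition state. As for the sequence, the blind forecast that C9-N6 would change before C4-N5 along the path does not hold: along the path C9-N6 and C4-N5 change together.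

How many stages does the path have? The forecast that the path would run in one stage holds: along the path the bonds change in one stage.

What remains to read is the far side of the saddle, where the same two bonds can be looked at once more. At 96% of the stretch of the path in which the bonds change the electronic energy at B3LYP-D3(BJ)/def2-SVP in the gas phase is 21.7 kcal/mol below the minimum at the reactant end of the path, with C9-N6 at 2.47 Å (bond order 0.05), C4-N5 at 2.52 Å (0.06). At 96% of that stretch the path is not yet at its end: the energy there lies 10.8 kcal/mol above the minimum at the product end of the path. The step has a -32.5 kcal/mol reaction energy in electronic energy between the minima at the two ends of the path at B3LYP-D3(BJ)/def2-SVP in the gas phase.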